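`c1cc(/[CH:1]=[CH:2]/[O:3][CH2:6][C:9]#[CH:4])co1`

Groups first. C1 carries the furan ring and is joined by a double bond to C2. C2 bears the ether oxygen O3, and O3 carries the methylene carbon C6. C6 sits on the alkyne carbon C9, and C4 is the terminal alkyne carbon. That makes a chain of six atoms: C1, C2, O3, C6, C9, C4. Drawn out, the step is `c1cc(/[CH:1]=[CH:2]/[O:3][CH2:6][C:9]#[CH:4])co1>>c1cc([C@H:1]([CH:4]=[C:9]=[CH2:6])[CH:2]=[O:3])co1`.

The step drawn here, read from left to right, is a propargyl Claisen-type [3,3]-sigmatropic rearrangement to an allene.

Reading the two sides against each other: C1-C4 forms and O3-C6 breaks. C2-O3 rises to a double bond and C1-C2 drops to a single bond. C6-C9 rises to a double bond and C9-C4 drops to a double bond. At the transition state the reacting atoms form a ring of six atoms.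

From the structures one would expect the furan ring on C1 to ease the barrier a little, since it should spread the partial character building at C1. The forecaster reasoned that the linear alkyne would make the cyclic transition state less comfortable than an alkene would. The forecaster judged the barrier to be typical for a propargyl vinyl ether with such a ring. The forecaster argued that a carbonyl double bond and a new carbon-carbon single bond should pay for the bonds lost. It also expected the allene and the lost conjugation between ring and enol ether to take some of that back.

Convention for my notes: the level is ωB97M-V/def2-TZVP//B3LYP-D3(BJ)/def2-SVP in the gas phase and the energies are given in electronic energy, unless something else is named; a barrier is counted from the reactant at its lowest located minimum.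

The calculation starts the ladder at a barrier in electronic energy above the reactant at its lowest located minimum at ωB97M-V/def2-TZVP//B3LYP-D3(BJ)/def2-SVP in the gas phase that comes to 31.5 kcal/mol. The blind forecast of 26.0 kcal/mol for the barrier in electronic energy above the reactant at its lowest located minimum at ωB97M-V/def2-TZVP//B3LYP-D3(BJ)/def2-SVP in the gas phase was 5.5 kcal/mol too low.

Next on the ladder is a barrier in electronic energy with zero-point energy above the reactant at its lowest located minimum at ωB97M-V/def2-TZVP//B3LYP-D3(BJ)/def2-SVP in the gas phase that comes to 29.4 kcal/mol.

The enthalpy of activation is the enthalpy difference between the saddle point and the reactant, with zero-point energy, thermal motion and the pressure-volume term counted in. Then comes a barrier in enthalpy above the reactant at its lowest located minimum at ωB97M-V/def2-TZVP//B3LYP-D3(BJ)/def2-SVP in the gas phase that comes to 29.1 kcal/mol.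

The following rung has a barrier in free energy (harmonic, 1 atm) above the reactant at its lowest located minimum at ωB97M-V/def2-TZVP//B3LYP-D3(BJ)/def2-SVP in the gas phase that comes to 30.2 kcal/mol. Its variant for the low modes has a barrier in free energy (low modes after Grimme, 1 atm) above the reactant at its lowest located minimum at ωB97M-V/def2-TZVP//B3LYP-D3(BJ)/def2-SVP in the gas phase that comes to 29.9 kcal/mol. The standard state is the last switch, with a barrier in free energy (harmonic, 1 M) above the reactant at its lowest located minimum at ωB97M-V/def2-TZVP//B3LYP-D3(BJ)/def2-SVP in the gas phase that comes to 30.2 kcal/mol and a barrier in free energy (low modes after Grimme, 1 M) above the reactant at its lowest located minimum at ωB97M-V/def2-TZVP//B3LYP-D3(BJ)/def2-SVP in the gas phase that comes to 29.9 kcal/mol.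

Now the starting point of the count. One molecule rearranges here, so there are no two partners to count from. The minimum at the reactant end of the path is a starting point of its own, and from it the climb is a barrier in electronic energy above the minimum at the reactant end of the path at ωB97M-V/def2-TZVP//B3LYP-D3(BJ)/def2-SVP in the gas phase that comes to 30.7 kcal/mol.

Now where the step leads. The path ends with a -20.0 kcal/mol reaction energy in electronic energy between the minima at the two ends of the path at ωB97M-V/def2-TZVP//B3LYP-D3(BJ)/def2-SVP in the gas phase. The step also carries a -19.8 kcal/mol reaction energy in electronic energy between the minima at the two ends of the path at B3LYP-D3(BJ)/def2-SVP in the gas phase. The two sides show a -19.6 kcal/mol reaction energy in electronic energy between the separate, relaxed molecules of the two sides at ωB97M-V/def2-TZVP//B3LYP-D3(BJ)/def2-SVP in the gas phase. The blind forecast of -15.0 kcal/mol for the reaction energy in electronic energy between the separate, relaxed molecules of the two sides at ωB97M-V/def2-TZVP//B3LYP-D3(BJ)/def2-SVP in the gas phase was 4.6 kcal/mol too high.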